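`[H]/N=[C:9](/C)[CH:5]=C.CC(N)[NH2:2]`

Take the bonds H2-C5, N2-C9, N2-H2 and C9-C5: which of them have to be made, and which broken, in `[H]/N=[C:9](/C)[CH:5]=C.CC(N)[NH2:2]>>[H]/N=[C:9](/C)[NH:2]C(C)N.C=[CH2:5]`? Sorted by what happens to the bonds, this step stands with steps that start from two molecules, from a public data set, recomputed alike, in which likewise a carbon-hydrogen bond forms, a carbon-nitrogen bond forms, a carbon-carbon bond breaks and a hydrogen-nitrogen bond breaks. For the class it counts which bonds change and which of them share an atom, nothing else in the molecules; no member has more than 10 non-hydrogen atoms.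

Now look at the two molecules. One of them, `[H]/N=[C:9](/C)[CH:5]=C`, is a small imine: C9 carries a double bond to a nitrogen with one hydrogen, a methyl group and a single bond to C5. And what is C5? It is the inner carbon of a vinyl group, bearing one hydrogen and a double bond to a methylene end. The other molecule, `CC(N)[NH2:2]`, is a diamine: one carbon bears a methyl group, a hydrogen and two amino groups. N2 is the nitrogen of one of those amino groups, and H2 is one of its two hydrogens.

What has to happen? N2-H2 breaks and H2-C5 forms, which carries H2 over to C5; C9-C5 breaks and N2-C9 forms, which puts N2 on C9 in the place of C5. At the saddle point N2, H2, C5 and C9 make up a ring of four atoms. In the product `[H]/N=[C:9](/C)[NH:2]C(C)N`, C9 is bound to two nitrogens, and N2 joins C9 to the carbon of the former diamine, with one hydrogen on N2. The other product, `C=[CH2:5]`, is ethene, in which C5 bears two hydrogens, the former H2 among them.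

The geometries come from B3LYP-D3(BJ)/def2-SVP; the barriers, electronic energies in the gas phase, count from the separated molecules. This step's barrier reads 71.4 kcal/mol at B3LYP-D3(BJ)/def2-SVP and 76.4 kcal/mol at ωB97M-V/def2-TZVP, a move by +5.0 kcal/mol. Of its class 90 steps are computed alike: for them that move has a median of +7.3 kcal/mol, and eight of ten lie between +3.6 kcal/mol and +8.7 kcal/mol: this step lies inside that span. For a next step of this class computed alike: add the class's median to the barrier at B3LYP-D3(BJ)/def2-SVP and allow for 3.7 kcal/mol: in eight of ten or more of these steps the sum lay that near the barrier at ωB97M-V/def2-TZVP. Left as it stands, this step's 71.4 kcal/mol at B3LYP-D3(BJ)/def2-SVP lies 5.0 kcal/mol from its barrier at ωB97M-V/def2-TZVP; the class's median added gives a sum of 78.7 kcal/mol, 2.3 kcal/mol away: within the allowance. This step is one of the 90 steps counted.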